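Bonds to track in `COc1cccc([C@H:5]2O[CH2:9][CH:8]=[CH:3]2)c1>>COc1cccc(-[c:5]2o[cH:9][cH:8][cH:3]2)c1.[H][H]`: H5-H9 forms, while H5-C5 and C9-H9 break. The step drawn here, read from left to right, is a loss of dihydrogen from a five-membered ring (a 1,4-elimination across the ring). Left side, one molecule: a dihydrofuran, meaning a five-membered ring of four carbons and one oxygen, with a meta-methoxyphenyl group on C5. Right side, two molecules: the furan with that aryl group on C5, and dihydrogen. Note for later: C5 and C9 are the two ring carbons bonded to the ring oxygen. On the left, C5 is a stereocentre and bears H5, the aryl group, the ring oxygen and C3. C9 bears H9, a second hydrogen, the ring oxygen and C8. The only double bond of the ring on the left is C3-C8, the link between the two carbons that stand next to C5 and C9 on the side away from the oxygen. Write the furan ring with alternating bonds: C5-C3 rises to a double bond, C8-C9 rises to a double bond, and C3-C8 drops to a single bond. Both levels are run on one set of geometries, from B3LYP-D3(BJ)/def2-SVP; each reaction energy is taken between the separate, relaxed molecules of the two sides; the energies are electronic, in the gas phase. From B3LYP/def2-SVP to B3LYP-D3(BJ)/def2-SVP this step's reaction energy goes from 5.1 kcal/mol to 7.2 kcal/mol; the shift is +2.1 kcal/mol. For this class (210 counted steps), the shift has its median at +1.7 kcal/mol; +1.4 kcal/mol to +2.1 kcal/mol holds eight of ten; this step, one of those counted, lies at the upper end of that span. On a further step of the class, the reaction energy at B3LYP-D3(BJ)/def2-SVP is estimated as the one at B3LYP/def2-SVP plus 1.7 kcal/mol, usually to within 0.4 kcal/mol, as far as that span reaches from the median; such a margin covers the move from one level to the other and says nothing of the error left at the second. Worked on this step, 5.1 kcal/mol plus 1.7 kcal/mol makes 6.8 kcal/mol; the value computed at B3LYP-D3(BJ)/def2-SVP is 7.2 kcal/mol, a gap of 0.4 kcal/mol, inside the margin.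

How often such an estimate holds was counted on some computed cases of the class; for further cases it may hold less often.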